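`C[C:2](=[S:9])[O:8][c:7]1ccc(-c2cc(F)cc(F)c2)cc1>>C[C:2]([S:9][c:7]1ccc(-c2cc(F)cc(F)c2)cc1)=[O:8]`

`C[C:2](=[S:9])[O:8][c:7]1ccc(C2CC2)cc1>>C[C:2]([S:9][c:7]1ccc(C2CC2)cc1)=[O:8]`

As drawn, from left to right, either reaction is a 1,3 shift of an aryl group from oxygen to sulfur in O-aryl thiono compounds.

One thing differs between the two drawings: the group on the aryl ring, a 3,5-difluorophenyl ring in the 3,5-difluorophenyl member and a three-membered cyclopropyl ring in the cyclopropyl member. In both members this group hangs from the ring carbon para to C7, three bonds from C7 going either way around the ring. It sits on no reacting atom and on no neighbour of one; the ring carbons between it and C7 carry only hydrogen.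

Each reactant is a thiono ester. C2 carries a methyl group, is double-bonded to S9 and single-bonded to O8, and O8 is joined to C7 of the aryl ring. The same changes happen in both reactions. C7-S9 forms and C7-O8 breaks, taking the aryl ring from oxygen to sulfur. O8-C2 rises to a double bond, and C2-S9 drops to a single bond.

Each product is a thiol ester: C2 keeps its methyl group, is double-bonded to O8 and single-bonded to S9, and S9 carries the aryl ring through C7. The varied group changes no bond in either reaction. The outer ring with its two fluorines and the three-membered ring both reach the product as drawn in the reactant.

Both members' barriers are counted from the reactant at its lowest located minimum; two barriers that lie 1.0 kcal/mol or less apart count as too close to call; no structure is optimised anew for either level: the geometries are those of B3LYP-D3(BJ)/def2-SVP; the barriers are given in electronic energy, in the gas phase.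

The barriers at B3LYP-D3(BJ)/def2-SVP are 41.2 kcal/mol for the 3,5-difluorophenyl member and 42.7 kcal/mol for the cyclopropyl member; the gap is 1.5 kcal/mol, and the lower barrier is the 3,5-difluorophenyl member's.

At ωB97M-V/def2-TZVP, the 3,5-difluorophenyl member has a barrier of 43.3 kcal/mol and the cyclopropyl member one of 44.9 kcal/mol; the 3,5-difluorophenyl member's is the lower by 1.6 kcal/mol.

The 3,5-difluorophenyl member's barrier moves by +2.1 kcal/mol from B3LYP-D3(BJ)/def2-SVP to ωB97M-V/def2-TZVP, the cyclopropyl member's by +2.2 kcal/mol: the gap (the cyclopropyl member's barrier less the 3,5-difluorophenyl member's) goes from +1.5 kcal/mol to +1.6 kcal/mol and so moves by 0.1 kcal/mol.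

For the 43 pairs counted in this class, which 48 reactions make up, by size, the median move is 1.8 kcal/mol for a barrier and 0.2 kcal/mol for a gap, and eight gaps of ten move by 0.5 kcal/mol or less; where the gap is called at B3LYP-D3(BJ)/def2-SVP, in 13 pairs, the order holds at ωB97M-V/def2-TZVP in 13, turns in none and is too close to call in none; the count takes in this pair too.

For a further pair of this class, the estimate of the gap at ωB97M-V/def2-TZVP is the gap at B3LYP-D3(BJ)/def2-SVP, to within 0.5 kcal/mol in eight cases of ten; a single barrier is another matter: its median move, 1.8 kcal/mol, is at least twice the gap's, 0.2 kcal/mol; the 0.5 kcal/mol comes from the spread of the gaps' moves and says nothing of the error of either level.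

With 0.1 kcal/mol, the move of this pair's gap lies within the allowance of 0.5 kcal/mol; and the order stands: the lower barrier is the 3,5-difluorophenyl member's at B3LYP-D3(BJ)/def2-SVP and at ωB97M-V/def2-TZVP.

How often such an estimate holds was counted on some computed cases of the class; for further cases it may hold less often.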